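I begin with the groups that flank each moving bond, an amino group and a methyl group among them. First comes `COc1c(OC)c(OC)cc(c1)C(c1[c:8]([n:3]([n:5]c1)-[c:2]1[cH:7]c(C)cc[c:4]1C)[NH2:6])=O`, compound P. I read a pyrazole ring joined through N3-C2 to a benzene ring. Then comes `[c:9]1(ccc[cH:10][c:11]1-[c:14]1[n:13](c(-c2c(cccc2)C)n[n:12]1)N)[CH3:15]`, compound Q. I read a triazole ring joined through C11-C14 to a benzene ring. The step, each time, is a turn about the bond between two aromatic rings, by way of the flat form. I want the neighbours of each axis in front of me before I touch any number. The energies and structures rest on a neural network potential, OrbMol v2. I list the neighbours now, atom by atom. Of the four atoms beside the axis of compound P, N5 is bare, C8 bears an amino group, C7 bears a hydrogen and C4 bears a methyl group. Around C11-C14 of compound Q, N13 bears an amino group, N12 is bare, C9 bears a methyl group and C10 bears a hydrogen.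

I compare the two lists. Both hold the same set: an amino group, a bare ring nitrogen, a hydrogen and a methyl group. Each axis also joins a benzene ring to a five-membered ring that holds nitrogen. Now the differences. In compound P the axis ends on ring nitrogen N3, and N3-N5 sits beside it. In compound Q the axis ends on ring carbon C14, between N12 and N13. The amino group of compound P hangs on ring carbon C8. The amino group of compound Q hangs on ring nitrogen N13. Farther out, compound P carries a ketone on its pyrazole ring, leading to a benzene ring with methoxy groups. Its axis-bearing benzene ring holds a second methyl group, out beyond C7. Compound Q carries a methylphenyl ring on its other triazole carbon.

I take compound P through the plane. H6 belongs to the amino group on C8, and H7 sits on C7. In the flat form of compound P C8 lines up with C7, and N5 with C4. Where C8 of compound P passes C7, the nearest approach is H6···H7 at 1.79 Å. The angle between the two ring planes of compound P goes from about 60° in the starting form to 8° at the top of the barrier and to about 65° in the final form. The zero is the starting minimum, with gas-phase electronic energy. I read a barrier of 10.9 kcal/mol for compound P. A single starting conformer stands behind each barrier. The end of compound P lies at 0.4 kcal/mol against the start, which counts as level.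

I take compound Q through the plane next. H15 belongs to the methyl group on C9. In the flat form of compound Q C9 lines up with N12, and C10 with N13. Where C9 of compound Q passes N12, H15···N12 closes to 2.52 Å at the top of the barrier. In the starting form the twist about C11-C14 of compound Q is about 45°, at the top of the barrier 2°, in the final form about 50°. I read a climb of 2.9 kcal/mol to the saddle point for compound Q. The end minus the start of compound Q comes to 0.2 kcal/mol, and the two count as level.

Which of the pair pays more at the top? Compound P has the higher barrier, 8.0 kcal/mol above that of compound Q. I hold that gap against both drawings. These are different molecules, so a gap in barrier need not come from the axis alone. The ring types, the atoms at the axis and the outer groups all change between them. One saddle point was computed in each molecule, and more may exist. I keep each number tied to its own calculation. The potential approximates ωB97M-V in def2-TZVPD.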